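Start with the bonds in this step, `COC(=O)c1cc([C@H]2OC[C:5](=[O:2])[C@@H]2Cl)oc1C.[IrH+:1]<-1<-2<-3<-4<-5([N:4](S(=O)(C)=O)CC[NH2:3]5)<-[cH]5[cH-]4[cH]3[cH]1[cH]52>>COC(=O)c1cc([C@H]2OC[C@H:5]([OH:2])[C@@H]2Cl)oc1C.[Ir+:1]1<-2<-3<-4<-5(<-[cH]6[cH]5[cH-]4[cH]3[cH]62)[NH:3]CC[N:4]1S(=O)(=O)C`: in the drawing C5-H1 and O2-H3 form, and Ir1-H1 and N3-H3 break. In kind, the step is a transfer of two hydrogens, one from iridium and one from nitrogen, to a carbonyl group. The two drawn molecules form a single complex at the start and at the end. The source of the structures and energies is OrbMol v2, which is a neural network potential. At the start Ir1 holds cyclopentadienyl and a mesylated ethylenediamine. On that metal sits the hydride H1, N3 carries the proton H3, and the mesyl group is on N4. The charges drawn on the metal and on its ring cancel, and the complex is neutral. The ketone C5-O2 lies in a five-membered ring with one oxygen, between a methylene and the carbon bearing chlorine, and a furan with ester and methyl groups hangs on the ring carbon next to the ring oxygen.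

The forecaster was given the structures, the type of step, the method and a remark on the start, but no number. The forecaster judged the ketone at C5 unusually electrophilic, with chlorine on the neighbouring carbon, the ring oxygen pulling through the methylene, and some ring strain relieved as C5 rehybridised. It rated the metal hydride only a moderately strong donor, as the mesyl group drew electron density through N4, while the same pull made N3-H3 more acidic and a better hydrogen-bond donor to O2. It pictured a concerted but asynchronous transfer outside the inner sphere of the metal, through a six-membered ring, with H1 well ahead and H3 following late. It judged that, as the start was a hydrogen-bonded minimum, no cost of bringing the partners together counted, and it expected a modest barrier. It reasoned that the activated ketone repaid the loss of the strong metal-hydride bond, and that nitrogen donation into the metal and the sulfonyl group steadied the amido complex, which left the step slightly exothermic. It then expected a favourable reaction to bring a fairly early transition state, with the forming bond to H1 still long and the bond to the metal stretched only modestly.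

OrbMol v2 imitates ωB97M-V/def2-TZVPD, and a small network trained at this level on like steps corrected the electronic energies. The electronic energies contain no zero-point energy, while a hydrogen moves in this step. Barriers are counted from the starting form, as gas-phase electronic energy. The step takes a climb of 17.1 kcal/mol to the saddle point. The start is one located arrangement of the partners, in one conformer, which need not be the lowest. The forecast of 9.0 kcal/mol for the barrier lay 8.1 kcal/mol too low. The second minimum sits 5.7 kcal/mol above the first, and the end complex faces a barrier of 11.4 kcal/mol for the way back. The forecast of -3.0 kcal/mol for the end minus the start turned out 8.7 kcal/mol too low.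

Now follow the atoms Ir1, H1, C5, O2, H3 and N3 through the geometry. The hydride still bridges metal and carbon at the transition state, nearer to carbon, while the proton is on the move. C5-H1 is 1.20 Å at the transition state and 1.10 Å in the product form. On C5-H1 at the saddle point the forecaster offered 1.50 Å, which is 0.30 Å too long. Ir1-H1 passes from 1.58 Å in the reactant form to 1.96 Å at the saddle. The forecast of 1.73 Å for Ir1-H1 in the transition structure came out 0.23 Å too short. The angle Ir1-H1-C5 measures 146° at the saddle point. Turn next to the proton. N3-H3 is 1.02 Å in the reactant form and 1.20 Å in the transition structure. The angle N3-H3-O2 measures 166° at the transition state. In the product form O2-H3 reads 0.97 Å. No length is given for O2-H3 at the saddle point, where the method is less sure. Last come the ketone and the metal's two nitrogens. At the transition state O2-C5 stands at 1.32 Å; it is 1.20 Å in the reactant form and 1.40 Å in the product form. In the reactant form Ir1-N3 is 2.14 Å, at the transition state 2.08 Å, in the product form 1.94 Å. In the reactant form Ir1-N4 is 2.12 Å, at the transition state 2.07 Å, in the product form 2.04 Å.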